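`c1coc(/[CH:4]=[CH:2]\[CH2:5][SiH3:8])c1`

Both molecules on the board share one frame: a silyl group, Si8, stands on the methylene carbon C5, and C5 is joined to C2, which is double-bonded to C4. We draw the 2-furyl member as a whole reaction, `c1coc(/[CH:4]=[CH:2]\[CH2:5][SiH3:8])c1>>c1coc([C@@H:4]([SiH3:8])[CH:2]=[CH2:5])c1`, and beside it the 4-methylphenyl reactant, `Cc1ccc(/[CH:4]=[CH:2]\[CH2:5][SiH3:8])cc1`. In both, Si8-C5 breaks and Si8-C4 forms, while C5-C2 rises to a double bond and C2-C4 drops to a single bond.

One thing differs: the group on C4, a 2-furyl ring in one member and a 4-methylphenyl ring in the other. That group stands directly on an atom that gains a bond, the carbon receiving the silyl group. What does this change do to the barrier? How far has each bond come at the transition state, and where does each step end?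

For the energies, what follows is electronic energy at ωB97M-V/def2-TZVP on geometries from B3LYP-D3(BJ)/def2-SVP in the gas phase wherever nothing else is named, with each barrier counted from the minimum at the reactant end of the path. Going from the 2-furyl member to the 4-methylphenyl member lowers the barrier in electronic energy above the minimum at the reactant end of the path at ωB97M-V/def2-TZVP//B3LYP-D3(BJ)/def2-SVP in the gas phase by 1.4 kcal/mol, from 49.3 kcal/mol to 47.9 kcal/mol.

Now we look at each transition state, and by bond order is meant the Wiberg bond order in the IAO basis, by charge the IAO charge, at B3LYP-D3(BJ)/def2-SVP. We start at the carbon carrying the group: how does Si8-C4 stand beside Si8-C5 in each member? At the transition state of the 2-furyl member, Si8-C5 is further along than Si8-C4. At the transition state of the 4-methylphenyl member, Si8-C4 is less advanced than Si8-C5. Setting the members side by side, the two members are about the same in the share of its change in bond order that Si8-C4 has made, the share of its change in bond order that Si8-C5 has made, the charge on Si8 and the charge on C5, all at the transition state. As for where the saddle point lies on the path, the transition state is central in both members.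

What charge sits on C4 itself? The calculation finds -0.28 e on C4 at the transition state of the 2-furyl member, beside -0.26 e on C4 at the transition state of the 4-methylphenyl member.

And where does each step end? The reaction energy in electronic energy between the minima at the two ends of the path at ωB97M-V/def2-TZVP//B3LYP-D3(BJ)/def2-SVP in the gas phase for the 2-furyl member, 5.4 kcal/mol, is higher than that for the 4-methylphenyl member, 2.9 kcal/mol.

We close the board with the geometry calculation, which has a 49.5 kcal/mol barrier in electronic energy above the minimum at the reactant end of the path at B3LYP-D3(BJ)/def2-SVP in the gas phase for the 2-furyl member, beside a 47.5 kcal/mol barrier in electronic energy above the minimum at the reactant end of the path at B3LYP-D3(BJ)/def2-SVP in the gas phase for the 4-methylphenyl member.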